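In `CO[C:9]1=[CH:8][CH:5]=[CH:6]C1` a five-membered ring carries a methoxy group on C9, one end of the four-carbon chain C9, C8, C5, C6. The other end, C6, bears only hydrogen and sits next to the ring methylene. In `N#C/[CH:1]=[CH:3]/C#N` the carbons C1 and C3 each bear a cyano group, on opposite sides of the double bond.

What must happen to reach `CO[C@@:9]12[CH:8]=[CH:5][C@@H:6](C1)[C@@H:3](C#N)[C@@H:1]2C#N`? C9-C1 forms and C6-C3 forms. C9-C8 drops to a single bond, C5-C6 drops to a single bond, C1-C3 drops to a single bond, and C8-C5 rises to a double bond. The reacting atoms make a ring of six atoms at the saddle point.

How high would one put the barrier from the structures alone? The forecaster reasoned that the methoxy group pushes up the occupied frontier orbital of the ring compound and that the cyano groups pull down the empty one of the alkene. It reasoned that the smaller gap should bring the barrier down. The forecaster thought that a ring already in the reactive shape should pay no great price for getting ready.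

And the reaction energy? The forecaster argued that trading two pi bonds for two sigma bonds should release much energy. It reasoned that the lost conjugation of the methoxy oxygen and the new bicyclic frame should take some of this back.

A convention comes before any energy: what follows is electronic energy at ωB97M-V/def2-TZVP on geometries from B3LYP-D3(BJ)/def2-SVP in the gas phase wherever nothing else is named, with each barrier counted from the separated molecules. For the climb the calculation finds a barrier of 7.7 kcal/mol in electronic energy above the separated molecules at ωB97M-V/def2-TZVP//B3LYP-D3(BJ)/def2-SVP in the gas phase. On that height, the blind forecast of 13.0 kcal/mol for the barrier in electronic energy above the separated molecules at ωB97M-V/def2-TZVP//B3LYP-D3(BJ)/def2-SVP in the gas phase lies 5.3 kcal/mol over the calculated value. The blind forecast of -32.0 kcal/mol for the reaction energy in electronic energy between the separate, relaxed molecules of the two sides at ωB97M-V/def2-TZVP//B3LYP-D3(BJ)/def2-SVP in the gas phase lies 1.8 kcal/mol under the calculated value and counts as a hit.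

What does the same saddle point look like in other kinds of energy? With vibrations at rest included, there is a barrier of 9.5 kcal/mol in electronic energy with zero-point energy above the separated molecules at ωB97M-V/def2-TZVP//B3LYP-D3(BJ)/def2-SVP in the gas phase. Next in the series stands a barrier of 8.8 kcal/mol in enthalpy above the separated molecules at ωB97M-V/def2-TZVP//B3LYP-D3(BJ)/def2-SVP in the gas phase. The free energy comes as a barrier of 22.5 kcal/mol in free energy (harmonic, 1 atm) above the separated molecules at ωB97M-V/def2-TZVP//B3LYP-D3(BJ)/def2-SVP in the gas phase.

Which standard state is meant? For dissolved species a free energy is referred to unit molar concentration of each species, while for gases it is referred to unit atmospheric pressure. At the molar reference the result is a barrier of 20.6 kcal/mol in free energy (harmonic, 1 M) above the separated molecules at ωB97M-V/def2-TZVP//B3LYP-D3(BJ)/def2-SVP in the gas phase. Treating the low modes after Grimme leaves a barrier of 21.0 kcal/mol in free energy (low modes after Grimme, 1 M) above the separated molecules at ωB97M-V/def2-TZVP//B3LYP-D3(BJ)/def2-SVP in the gas phase.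

From where else can the count start? The two partners form a complex on their way, and from it the computed climb is a barrier of 14.8 kcal/mol in electronic energy above the complex of the two partners at ωB97M-V/def2-TZVP//B3LYP-D3(BJ)/def2-SVP in the gas phase. In free energy from this same zero one finds a barrier of 18.0 kcal/mol in free energy (harmonic, 1 M) above the complex of the two partners at ωB97M-V/def2-TZVP//B3LYP-D3(BJ)/def2-SVP in the gas phase.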